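`C[Si](C)(C)C[n:8]1[n:4][c:3](C)[o:2][c:9]1=O>>C[Si](C)(C)C[N-:8][N+:4]#[C:3]C.O=[C:9]=[O:2]`

`COc1ccc(-[n:8]2[n:4][c:3](C)[o:2][c:9]2=O)cc1>>COc1ccc([N-:8][N+:4]#[C:3]C)cc1.O=[C:9]=[O:2]`

Each of the two reactions drawn here, read from left to right, is a loss of carbon dioxide from a 1,3,4-oxadiazol-2(3H)-one to a nitrile imine.

The one thing that changes between these two starting materials is the group on N8. The (trimethylsilyl)methyl member has a methylene carbon on N8, and that carbon carries the trimethylsilyl group. The 4-methoxyphenyl member has a benzene ring bonded straight to N8, with a methoxy group on the ring carbon para to N8. Everything else in the two drawings is the same.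

Each starting material is built on a five-membered ring of two nitrogens, two carbons and one oxygen. Going round it, N8 is bonded to N4, N4 is double-bonded to C3, C3 is bonded to O2, O2 to C9, and C9 closes the ring back on N8. C3 bears a methyl group, and C9 is a carbonyl carbon with its own oxygen outside the ring.

In both reactions two bonds break, C3-O2 and N8-C9, and no new bond forms between separate atoms. The ring falls into two molecules. C9 leaves with O2 and the carbonyl oxygen as carbon dioxide, and C9-O2 rises to a double bond. The other product is the nitrile imine, a chain of C3, N4 and N8. C3-N4 is drawn there as a triple bond, N4 has a formal plus charge and N8 a formal minus charge, and C3 still holds its methyl group. The varied group sits directly on N8, an atom that loses a bond in the reaction, and it stays on N8 in the product.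

All barriers here come from one level, B3LYP-D3(BJ)/def2-SVP, in the gas phase; which barrier is the lower is said only for gaps over 1.0 kcal/mol; either member's barrier starts from the reactant at its lowest located minimum; both kinds of energy are computed on one set of geometries, optimised at B3LYP-D3(BJ)/def2-SVP, with the harmonic frequencies from there; 298.15 K and 1 atm, ideal gas, are the conditions of the free energies.

In electronic energy, the (trimethylsilyl)methyl member has a barrier of 55.0 kcal/mol and the 4-methoxyphenyl member one of 54.6 kcal/mol; with 0.4 kcal/mol between the two, the barriers are too close to call.

The (trimethylsilyl)methyl member's barrier stands at 50.6 kcal/mol and the 4-methoxyphenyl member's at 49.1 kcal/mol in free energy: the 4-methoxyphenyl member has the lower barrier, by 1.5 kcal/mol.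

From electronic energy to free energy the (trimethylsilyl)methyl member's barrier moves by -4.4 kcal/mol and the 4-methoxyphenyl member's by -5.5 kcal/mol; the gap, the 4-methoxyphenyl member's barrier less the (trimethylsilyl)methyl member's, goes from -0.4 kcal/mol to -1.5 kcal/mol: a move of 1.1 kcal/mol.

Over 86 counted pairs, made of 41 reactions of this class, by size, the median move is 5.6 kcal/mol for a barrier and 0.5 kcal/mol for a gap, and eight gaps of ten move by 1.2 kcal/mol or less; the order that is called in electronic energy, in 29 pairs, stands in free energy in 28, is turned round in none and is too close to call in 1; this pair is one of those counted.

For a further pair of this class, the gap in electronic energy stands for the gap in free energy, give or take 1.2 kcal/mol in eight cases of ten; a barrier by itself moves by 5.6 kcal/mol in the median, at least twice as far as a gap (0.5 kcal/mol); these numbers leave aside how near the harmonic treatment comes to the truth.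

Here the gap moves by 1.1 kcal/mol, which is within the allowance of 1.2 kcal/mol; too close to call in electronic energy, the pair's order is called in free energy: the 4-methoxyphenyl member has the lower barrier.

How often such an estimate holds was counted on some computed cases of the class; for further cases it may hold less often.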